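The forecaster thought first of an insertion: the double bond of `[CH2:9]=[CH:5]N` would slip into the single bond that joins the two carbonyl carbons of `C#C[C:8](=O)[C:4](=O)O`. As drawn, C4-C8 breaks, C9-C8 forms at the ketone carbon, C5-C4 forms at the carboxyl carbon, and the product is `C#CC(=O)CC(N)C(=O)O`. The four labelled carbons make up the ring of the transition state.

Which end of the alkene would move on the keto acid? The forecaster reasoned that the nitrogen on C5 pushes electron density toward C9. It reasoned that C9 should therefore attack the ketone carbon C8, and that the neighbouring alkyne should help C8 to accept it. The C9-C8 distance at the saddle point was expected to be the shorter of the two forming contacts. C5 was expected to take up the carboxyl fragment only as C4-C8 stretches, so that C5-C4 should remain the longer one.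

How costly would this be? The forecaster argued that the carboxyl group should support the departing fragment only poorly. It reasoned that cutting a carbon-carbon single bond while two others form should be demanding, and that the barrier should exceed that of ordinary cycloadditions.

Where on the path would the saddle point lie? The forecaster pictured both forming bonds and the breaking bond as partway through their change, and it concluded that the transition state should be central.

Now the calculation, beginning with names: partner A is `C#C[C:8](=O)[C:4](=O)O`, which bears C4 and C8, and partner B is `[CH2:9]=[CH:5]N`, which bears C5 and C9.

What does the geometry of the saddle point look like at the ketone carbon? The calculation gives C9-C8 at 1.62 Å at the transition state, against C9-C8 at 1.52 Å at the product end of the path. On this distance, the blind forecast of 2.05 Å for C9-C8 at the transition state came out 0.43 Å too long.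

And at the carboxyl carbon? Here the calculation gives C5-C4 at 2.38 Å. On this distance, the forecast of 2.30 Å for C5-C4 came out 0.08 Å too short, which counts as a hit. The bond between the two carbonyl carbons stands as C4-C8 at 1.95 Å, against C4-C8 at 1.54 Å at the reactant end of the path.

How high is the climb? As a convention for the energies, barriers are counted from the separated molecules; unless something else is named they are given in electronic energy, in the gas phase, at ωB97M-V/def2-TZVP//B3LYP-D3(BJ)/def2-SVP. Splitting the climb between the two molecules, the calculation finds that the 53.1 kcal/mol of electronic energy to distort partner A, the 16.7 kcal/mol of electronic energy to distort partner B and the electronic interaction energy of -34.2 kcal/mol between them add up to the barrier of 35.6 kcal/mol in electronic energy above the separated molecules at B3LYP-D3(BJ)/def2-SVP in the gas phase. At the level of the convention the calculation gives a barrier of 38.7 kcal/mol in electronic energy above the separated molecules at ωB97M-V/def2-TZVP//B3LYP-D3(BJ)/def2-SVP in the gas phase. On the height, the blind forecast of 44.0 kcal/mol for the barrier in electronic energy above the separated molecules at ωB97M-V/def2-TZVP//B3LYP-D3(BJ)/def2-SVP in the gas phase came out 5.3 kcal/mol too high.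

How far have the bonds come at the saddle point? For what is counted here, the bond orders are of Wiberg's kind, in the IAO basis and the charges are IAO charges, at B3LYP-D3(BJ)/def2-SVP. By that count C9-C8 has made 82% of its change in bond order at the transition state, while C4-C8 has made 47% of its change in bond order. For the remaining bond, C5-C4 has made 13% of its change in bond order. Over all of them, the three forming and breaking bonds have made 47% of their change in bond order on average. On the position of the saddle point, the blind forecast that the transition state would be central holds: this is a central transition state.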